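Let us begin with what the forecaster could see: the two structures and the bonds that change, and no number from any calculation. We put the same thing on the board, the reaction as drawn: `[C@@H]1(CCCC)[N:5]([C@@H](CC1)c1cnccc1)C.c1c(F)ccc([CH2:9][Br:6])c1>>CCCC[C@H]1CC[C@@H](c2cccnc2)[N@@+:5]1(C)[CH2:9]c1ccc(F)cc1.[Br-:6]`. What happens here is a halide displacement at carbon by a tertiary amine. The substrate holds a five-membered ring with one nitrogen in it. That nitrogen is N5, and it carries a methyl group. The two ring carbons bonded to it bear a butyl chain and a pyridyl ring. The fluorobenzyl bromide has a fluorine on its benzene ring, para to the methylene carbon C9, and C9 carries Br6. N5-C9 forms and C9-Br6 breaks.

What would somebody make of this from the structures alone? The forecaster reasoned that two neutral partners become a cation and an anion. It thought only their mutual attraction would stabilise the growing charge. It expected the carbon-bromine bond to be strongly stretched before the ion pair could hold itself together. The forecaster thought the benzylic position should help because the ring would spread out the electron demand. It judged the amine a strong nucleophile that should lower the barrier. The forecaster argued that the two substituted ring carbons and the methyl group on N5 should hinder the approach of the benzyl group. That hindrance should raise the barrier and should keep the forming bond longer than for an unhindered amine. The forecaster concluded with one figure for the barrier and one length for each changing bond.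

Now to the calculation. The energies and structures were computed with the neural network potential OrbMol v2. Values are gas-phase electronic energy, counted from the complex of both partners, save where noted. How high is the step? We write down a barrier that comes to 31.5 kcal/mol. The blind guess of 21.0 kcal/mol for the barrier turned out 10.5 kcal/mol too low. The path began from a single starting conformer.

Next we turn to the look of the transition state. GFN2-xTB provided both the charges and the Wiberg bond orders. On the board go a bond order of 0.36 for N5-C9 at the transition state and a bond order of 0.42 for C9-Br6. The geometry around C9 has N5-C9-Br6 at 152° in the transition structure.

Now the lengths, and we take the forming bond. We note N5-C9 measuring 1.53 Å at the path's product end, and beside it N5-C9 at 2.00 Å in the transition structure. The forecast of 2.10 Å for N5-C9 proved 0.10 Å too long. Then comes the bond that breaks. Here the board carries C9-Br6 at 1.96 Å at the reactant end of the path, and next to it C9-Br6 at 2.64 Å at the saddle point. The forecast of 2.50 Å for C9-Br6 ended up 0.14 Å too short. The potential mimics ωB97M-V with def2-TZVPD.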